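On the left of this reaction stands one molecule, `CSC(=S)OC[C@H](C)c1ccccc1`, and its reacting atoms carry groups that can be read straight off the drawing: a phenyl ring, a methyl group and one hydrogen on a stereocentre, next to a methylene group that carries the oxygen of a dithiocarbonate group. With labels on the reacting atoms, the reaction is `CS[C:4](=[S:9])[O:8][CH2:5][C@H:7](C)c1ccccc1>>CS[C:4]([SH:9])=[O:8].C[C:7](c1ccccc1)=[CH2:5]`. As drawn, from left to right, this step is a Chugaev elimination.

The labels place these groups. C7 bears the phenyl ring, the methyl group and the hydrogen H7, and it is bonded to the methylene carbon C5. C5 is bonded to the oxygen O8, and O8 to C4. C4 is the carbon of the dithiocarbonate group: it holds O8 by a single bond, the sulfur S9 by a double bond, and a methylthio group by a single bond. That methylthio group stands unchanged on both sides of the arrow, as do the phenyl ring and the methyl group on C7.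

One molecule goes in and two come out. Two bonds break, H7-C7 and C5-O8, and one forms, H7-S9. C7-C5 rises to a double bond, O8-C4 rises to a double bond, and C4-S9 drops to a single bond. At the saddle point the reacting atoms H7, S9, C4, O8, C5 and C7 form a ring of six atoms. The hydrocarbon product `[CH2:5]=[C:7](C)c1ccccc1` has a new carbon-carbon double bond and no stereocentre, and C5 is now a terminal methylene. The sulfur product `CS[C:4](=[O:8])[SH:9]` has a new carbonyl group at C4 and bears the former H7 on S9.

Both barriers are electronic energies in the gas phase, counted from the reactant at its lowest located minimum, on geometries from B3LYP-D3(BJ)/def2-SVP. This step's barrier reads 37.9 kcal/mol at B3LYP-D3(BJ)/def2-SVP and 36.5 kcal/mol at B3LYP-D3(BJ)/def2-TZVP, a move by -1.4 kcal/mol. Eight of ten of the 73 steps of its class computed alike show a move between -2.3 kcal/mol and -0.9 kcal/mol, with a median of -1.6 kcal/mol: this step lies inside that span. What to allow for on a next step of this class computed alike: 0.7 kcal/mol around the barrier at B3LYP-D3(BJ)/def2-SVP with the class's median added, as in eight of ten or more of these steps. For this step too the sum came within the allowance: 36.3 kcal/mol, 0.2 kcal/mol from its barrier at B3LYP-D3(BJ)/def2-TZVP; with nothing added the two barriers lie 1.4 kcal/mol apart; this step is one of the 73 steps counted.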